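`CCO/[C:5]([C:2](CC)=[O:8])=[C:7](\C)[O:9][C:4](C)=O>>CCO/[C:5](=[C:2](\CC)[O:8][C:4](C)=O)[C:7](C)=[O:9]`

`CC[C:2](=[O:8])/[C:5](Br)=[C:7](/C)[O:9][C:4](C)=O>>CC/[C:2]([O:8][C:4](C)=O)=[C:5](\Br)[C:7](C)=[O:9]`

Each of the two reactions drawn here, read from left to right, is a 1,5-shift of an acyl group between the two oxygens of an enol ester of a 1,3-dicarbonyl compound.

The one change between the two structures is the group on C5: an ethoxy group in the ethoxy member, a bromine atom in the bromo member. Everything else is drawn alike in both. Each starting molecule is an enol acetate. C5 is double-bonded to C7, C7 carries a methyl group and O9, and O9 carries the acetyl group, whose carbonyl carbon is C4. C5 also carries C2, a ketone carbon with an ethyl group and the carbonyl oxygen O8. In both members O8-C4 forms and O9-C4 breaks, and the acetyl group passes from O9 to O8. With that, C2-C5 rises to a double bond, C5-C7 drops to a single bond, C7-O9 rises to a double bond and O8-C2 drops to a single bond. C5 takes part in neither O8-C4 nor O9-C4: it sits next to C2 and C7, two bonds from each of the two oxygens. Each product is again an enol acetate. C2 carries the ethyl group and O8 with its acetyl group and is double-bonded to C5, and C7 is a methyl ketone with the carbonyl oxygen O9.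

Which barrier is the lower is said only for gaps over 1.0 kcal/mol; both members' barriers are counted from the reactant at its lowest located minimum; every barrier below is computed at B3LYP-D3(BJ)/def2-SVP in the gas phase; both kinds of energy are computed on one set of geometries, optimised at B3LYP-D3(BJ)/def2-SVP, with the harmonic frequencies from there; for the free energies every molecule counts as an ideal gas at 1 atm and 298.15 K. In electronic energy the barrier is 14.0 kcal/mol for the ethoxy member and 12.5 kcal/mol for the bromo member: the bromo member has the lower barrier, by 1.5 kcal/mol. For the ethoxy member the barrier in free energy is 16.0 kcal/mol, for the bromo member it is 13.8 kcal/mol; the gap is 2.2 kcal/mol, and the lower barrier is the bromo member's. Going from electronic energy to free energy, the barrier of the ethoxy member moves by +2.0 kcal/mol, that of the bromo member by +1.3 kcal/mol: the gap (the bromo member's barrier less the ethoxy member's) goes from -1.5 kcal/mol to -2.2 kcal/mol and so moves by 0.7 kcal/mol. Among 311 counted pairs that 235 reactions of the class form, the median size of a barrier's move is 0.6 kcal/mol, that of a gap's move 0.4 kcal/mol; 0.7 kcal/mol or less is the move of eight gaps in ten; of the 175 pairs whose gap is called in electronic energy, the order in free energy is the same in 148, the reverse in none and too close to call in 27; this pair is among those counted. Turning to a further pair of the class, the gap in free energy is usually found within 0.7 kcal/mol of the gap in electronic energy; a barrier by itself moves by 0.6 kcal/mol in the median, more than a gap (0.4 kcal/mol) but less than twice as far; the 0.7 kcal/mol comes from the spread of the gaps' moves and says nothing of the error of the harmonic treatment. This pair's own move of the gap, 0.7 kcal/mol, lies within the 0.7 kcal/mol that covers eight cases of ten; and the order stands: the lower barrier is the bromo member's in electronic energy and in free energy.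

How often such an estimate holds was counted on some computed cases of the class; for further cases it may hold less often.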